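In `CC(=O)[N-:4][N+:5](C)=[CH2:2].CS[C:9]#[C:8]C>>CS[C:9]1=[C:8](C)[N:4](C(C)=O)[N:5](C)[CH2:2]1`, the bonds that have to be made are C2-C9 and N4-C8, while C2-N5 drops to a single bond and C9-C8 drops to a double bond. The step drawn here, read from left to right, is a 1,3-dipolar cycloaddition of an azomethine imine to an alkyne. The azomethine imine is a chain of three atoms, N4, N5 and C2, with a negative formal charge on N4 and a positive formal charge on N5. N4 bears an acetyl group, N5 bears a methyl group, and C2 is a methylene end carrying two hydrogens. The alkyne has different groups at its two carbons: C9 bears a methylthio group and C8 bears a methyl group. C2, the carbon end of the chain, is joined to C9, the sulfur-bearing carbon, and N4, the nitrogen end, is joined to C8, the methyl-bearing carbon. The product, `CS[C:9]1=[C:8](C)[N:4](C(C)=O)[N:5](C)[CH2:2]1`, is a neutral five-membered ring of C2, N5, N4, C8 and C9. The geometries are those optimised in the gas phase, and a solvent model enters by single-point energies on them; barriers are heights above the separated molecules; the barriers told here are electronic energies, all at B3LYP-D3(BJ)/def2-SVP. For this step a barrier of 5.7 kcal/mol in the gas phase stands beside one of 7.1 kcal/mol in a conductor-like polarizable continuum model of toluene; that makes a shift of +1.4 kcal/mol. In the class as counted, 187 steps, the same change of medium shifts the barrier by +1.7 kcal/mol in the median, and by +1.0 kcal/mol to +3.0 kcal/mol in eight of ten; this step belongs to those counted and lies within that span. With a further step of the class in view, the barrier in the conductor-like model of toluene is estimated as the one in the gas phase plus 1.7 kcal/mol; that estimate has a margin of 1.3 kcal/mol (so far does the span reach from its median); what the margin covers is the shift's spread among the counted steps, not a model's error; with 1.3 kcal/mol of margin on 1.7 kcal/mol, eight cases of ten share the sign of the shift, while its size runs from +1.0 kcal/mol to +3.0 kcal/mol. Worked through for this step, 5.7 kcal/mol plus 1.7 kcal/mol equals 7.4 kcal/mol, while the conductor-like model of toluene gives 7.1 kcal/mol; the gap, 0.3 kcal/mol, lies inside the margin; had nothing been added, 1.4 kcal/mol would lie between the two.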